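`C[Se@:9](=[O:7])[C:6](C)(C)[CH2:1]CC1CC1>>C[Se:9][OH:7].C[C:6](C)=[CH:1]CC1CC1`

`C[Se@@:9](=[O:7])[C:6](C)(C)[CH2:1]CC(F)F>>C[Se:9][OH:7].C[C:6](C)=[CH:1]CC(F)F`

Read from left to right, both reactions drawn here are of one class: each is a selenoxide syn elimination.

One group separates the two: the cyclopropyl member ends its chain in a cyclopropyl group, a ring of three carbons, and the difluoromethyl member ends it in a difluoromethyl group, one carbon carrying two fluorines and a hydrogen. The reacting part is shared, and I'll write it once for both. Each molecule is a selenoxide: Se9 carries a methyl group, O7 and the carbon C6. C6 also has two methyl groups, and its remaining bond goes to C1, a methylene carbon with H1 on it. Past C1 comes a second methylene, unlabelled, and the varied group hangs on that one. The group stands on no reacting atom and next to none: one methylene lies between it and C1. Two bonds break, H1-C1 and C6-Se9, and one forms, H1-O7. C1-C6 rises to a double bond, and Se9-O7 drops to a single bond. Each reaction gives two products. One is common to both: selenium with its methyl group and a hydroxyl group, O7 now carrying the former H1. The other is an alkene, with C6 holding its two methyl groups at one end of the double bond and C1 holding a hydrogen and the methylene at the other; the varied group stays on that methylene.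

The two barriers have the same kind of zero: the reactant at its lowest located minimum; no lower barrier is named where the two lie within 1.0 kcal/mol; all barriers here are electronic energies from one level, B3LYP-D3(BJ)/def2-SVP; one set of geometries, from the gas phase, serves both media.

In the gas phase, the cyclopropyl member has a barrier of 15.8 kcal/mol and the difluoromethyl member one of 17.1 kcal/mol; the cyclopropyl member's is the lower by 1.3 kcal/mol.

For the cyclopropyl member the barrier in a conductor-like polarizable continuum model of acetonitrile is 18.3 kcal/mol, for the difluoromethyl member it is 18.6 kcal/mol, a gap of 0.3 kcal/mol: too close to call.

Between the gas phase and the conductor-like model of acetonitrile the two barriers move by +2.5 kcal/mol (the cyclopropyl member) and +1.5 kcal/mol (the difluoromethyl member); with its sign, as the difluoromethyl member's barrier less the cyclopropyl member's, the gap reads +1.3 kcal/mol and then +0.3 kcal/mol: a move of 1.0 kcal/mol.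

Across 76 counted pairs of 74 reactions in this class, barriers move by 1.7 kcal/mol in the median, gaps by 0.6 kcal/mol, each taken without its sign; in eight of ten pairs the gap moves by 1.2 kcal/mol at most; 50 of the pairs have a gap that is called in the gas phase: in the conductor-like model of acetonitrile the order is kept in 36 of these, turned round in none and too close to call in 14; the class's count takes in this pair too.

For a further pair of this class, take the gap in the gas phase as the estimate of the gap in the conductor-like model of acetonitrile, usually to within 1.2 kcal/mol; against a gap's 0.6 kcal/mol, a barrier's own median move is 1.7 kcal/mol: twice as much or more; these numbers leave aside how near the continuum model comes to the truth.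

This pair's gap moves by 1.0 kcal/mol, within the allowance of 1.2 kcal/mol; the cyclopropyl member has the lower barrier in the gas phase; in the conductor-like model of acetonitrile the two are too close to call.

How often such an estimate holds was counted on some computed cases of the class; for further cases it may hold less often.

The gas-phase barriers are better taken from ωB97M-V/def2-TZVP, which on the same geometries gives 24.4 kcal/mol for the cyclopropyl member and 23.7 kcal/mol for the difluoromethyl member. By those values the two barriers are too close to rank. In acetonitrile, by the same solvent shifts as above, they become 26.9 kcal/mol for the cyclopropyl member and 25.2 kcal/mol for the difluoromethyl member, so there the difluoromethyl member has the lower barrier.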